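In `F[C:4][F:6].COC(=O)O[C:3]#[C:7]c1ccccc1>>COC(=O)O[C:3]1=[C:7](c2ccccc2)[C@@:4]1(F)[F:6]` the bonds to be made are C4-C3 and C4-C7, and C3-C7, a triple bond on the left, becomes a double bond on the right. The step drawn here, read from left to right, is an addition of a singlet carbene to an alkyne (a cyclopropene forms). The carbene `F[C:4][F:6]` is difluorocarbene: a single carbon, C4, carrying two fluorine atoms, one of them labelled F6, and no hydrogen. The alkyne `COC(=O)O[C:3]#[C:7]c1ccccc1` has no hydrogen at either end of its triple bond. C3 bears an oxygen atom that belongs to a methyl carbonate group: this oxygen is bonded to a carbonyl carbon, which also carries a methoxy group. C7 bears a phenyl ring directly. The two alkyne carbons thus carry different groups, one attached through oxygen and the other through carbon, so C4-C3 and C4-C7 are two distinct bonds. Both new bonds end on the same atom, so C4 is the one atom of the carbene that joins the alkyne carbons, and both fluorine atoms stay on it. Every atom of the two reactants reappears in `COC(=O)O[C:3]1=[C:7](c2ccccc2)[C:4]1(F)[F:6]`. New in this product is a three-membered ring of C3, C4 and C7, with the double bond C3-C7 inside it; C4 is now a ring carbon with four single bonds, two of them to fluorine, while C3 keeps its carbonate oxygen and C7 its phenyl ring. The methyl carbonate group and the phenyl ring are drawn unchanged on both sides. Barriers from the complex of the two partners, in electronic energy, in the gas phase, on geometries optimised at B3LYP-D3(BJ)/def2-SVP. A complex of the two molecules lies 5.2 kcal/mol below them at B3LYP-D3(BJ)/def2-SVP, and the saddle point 2.2 kcal/mol below them: counted from the separated molecules the barrier would be negative, so the barriers here count from the complex. Keep basis-set superposition in mind: with a double-zeta basis, partners that sit close use each other's basis functions, so the complex and the saddle point both come out a few kcal/mol too low relative to the separated molecules. At B3LYP-D3(BJ)/def2-SVP this step's barrier is 3.0 kcal/mol, at B3LYP-D3(BJ)/def2-TZVP 2.3 kcal/mol: a move by -0.7 kcal/mol. For that change the class's median is +0.6 kcal/mol over 111 steps computed alike; eight of ten lie between 0.0 kcal/mol and +1.1 kcal/mol; this step lies under the lower end of that span. For a next step of this class computed alike: add the class's median to the barrier at B3LYP-D3(BJ)/def2-SVP and allow for 0.6 kcal/mol: in eight of ten or more of these steps the sum lay that near the barrier at B3LYP-D3(BJ)/def2-TZVP. For this step the sum is 3.6 kcal/mol and the barrier at B3LYP-D3(BJ)/def2-TZVP 2.3 kcal/mol: 1.3 kcal/mol apart, outside the allowance; without the median added the miss is 0.7 kcal/mol; this step is itself among the 111 steps counted.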